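`CCOC(=O)[C:9](=[CH2:8])[CH2:1][O:3][S@:4](C)=O`

A: C9 carries the ethyl ester group and two methylene neighbours, C8 by a double bond and C1 by a single bond; C1 holds O3, and O3 holds S4, which bears a methyl group and one more oxygen: `CCOC(=O)[C:9](=[CH2:8])[CH2:1][O:3][S@:4](C)=O>>CCOC(=O)[C:9]([CH2:8][S@@:4](C)(=O)=[O:3])=[CH2:1]`.

B: Which bonds must change?

A: C8-S4 forms and C1-O3 breaks. C9-C1 rises to a double bond, O3-S4 gains double-bond character and C8-C9 drops to a single bond. At the transition state the reacting atoms form a ring of five atoms.

B: What kind of step is it?

A: The step drawn here, read from left to right, is a [2,3] rearrangement of an allyl sulfinate to an allyl sulfone.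

B: What would one expect from those structures?

A: The forecaster reasoned that the ester group on C9 should make C8 an electrophilic end for sulfur to attack, and that this should lower the barrier somewhat. It reasoned that geometric constraint in the five-membered transition state and partial loss of the carbon-oxygen single bond should keep the barrier up. The forecaster judged that a sulfone should be much more stable than its isomeric sulfinate ester. It argued that the ester conjugation should stay unchanged, so the driving force should come from the pattern at sulfur.

B: Then how high is the climb?

A: The level is ωB97M-V/def2-TZVP//B3LYP-D3(BJ)/def2-SVP in the gas phase and the energies are given in electronic energy, unless something else is named; a barrier is counted from the reactant at its lowest located minimum. The step has to clear a barrier of 32.5 kcal/mol in electronic energy above the reactant at its lowest located minimum at ωB97M-V/def2-TZVP//B3LYP-D3(BJ)/def2-SVP in the gas phase. The blind forecast of 27.0 kcal/mol for the barrier in electronic energy above the reactant at its lowest located minimum at ωB97M-V/def2-TZVP//B3LYP-D3(BJ)/def2-SVP in the gas phase lies 5.5 kcal/mol under the calculated value.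

B: Can the count start elsewhere?

A: The reactant end of the path offers a barrier of 32.0 kcal/mol in electronic energy above the minimum at the reactant end of the path at ωB97M-V/def2-TZVP//B3LYP-D3(BJ)/def2-SVP in the gas phase.

B: And with other levels on the same structures?

A: On the geometries optimised at B3LYP-D3(BJ)/def2-SVP, the saddle point's and those of the minima on both sides, the barrier in electronic energy above the reactant at its lowest located minimum in the gas phase comes to 34.3 kcal/mol at B3LYP-D3(BJ)/def2-SVP, 37.8 kcal/mol at M06-2X/6-311+G(d,p), 38.2 kcal/mol at ωB97X-D/def2-SVP, 30.7 kcal/mol at ωB97X-D/def2-TZVP and 32.5 kcal/mol at ωB97M-V/def2-TZVP.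

B: What are the shifts, level by level?

A: Set against B3LYP-D3(BJ)/def2-SVP, M06-2X/6-311+G(d,p)//B3LYP-D3(BJ)/def2-SVP raises the barrier, counted from the reactant at its lowest located minimum, by 3.5 kcal/mol, both in electronic energy in the gas phase. Next, set against B3LYP-D3(BJ)/def2-SVP, ωB97X-D/def2-SVP//B3LYP-D3(BJ)/def2-SVP raises the barrier, counted from the reactant at its lowest located minimum, by 3.9 kcal/mol, both in electronic energy in the gas phase. Then, set against B3LYP-D3(BJ)/def2-SVP, ωB97X-D/def2-TZVP//B3LYP-D3(BJ)/def2-SVP lowers the barrier, counted from the reactant at its lowest located minimum, by 3.6 kcal/mol, both in electronic energy in the gas phase.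

B: Where does the step lead?

A: The step shows a reaction energy in electronic energy between the minima at the two ends of the path at ωB97M-V/def2-TZVP//B3LYP-D3(BJ)/def2-SVP in the gas phase that comes to -12.5 kcal/mol. It also has a reaction energy in electronic energy between the separate, relaxed molecules of the two sides at ωB97M-V/def2-TZVP//B3LYP-D3(BJ)/def2-SVP in the gas phase that comes to -12.1 kcal/mol. The calculation adds a reaction energy in electronic energy between the minima at the two ends of the path at B3LYP-D3(BJ)/def2-SVP in the gas phase that comes to 1.6 kcal/mol. The blind forecast of -23.0 kcal/mol for the reaction energy in electronic energy between the separate, relaxed molecules of the two sides at ωB97M-V/def2-TZVP//B3LYP-D3(BJ)/def2-SVP in the gas phase lies 10.9 kcal/mol under the calculated value.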